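Bonds to make and break, read straight off `O=[C:4]=[CH2:3].c1csc([C:9]#[CH:5])c1>>O=[C:4]1[CH2:3][CH:5]=[C:9]1c1cccs1`: C3-C5 and C4-C9 are the new ones. No pair of bonded atoms comes apart. The step drawn here, read from left to right, is a [2+2] cycloaddition of a ketene with an alkyne to a cyclobutenone. On the left stand two molecules. The ketene is a chain of three heavy atoms, with oxygen double-bonded to C4 and C4 double-bonded to C3, and C3 is a methylene end carrying two hydrogens. The alkyne has a triple bond between C9 and C5: C5 is the terminal carbon with one hydrogen, and C9 carries a thiophene ring, joined through the ring carbon next to sulfur. On the right stands one molecule, a cyclobutenone with a four-membered carbon ring. C3-C5 joins the methylene end of the ketene to the terminal alkyne carbon, and C4-C9 joins the ketene's carbonyl carbon to the carbon with the thiophene ring. C3-C4 drops to a single bond. C9-C5, a triple bond on the left, is a double bond on the right. In the product the thiophene ring stands on the alkene carbon next to the ketone carbon, and the other alkene carbon, C5, bears the hydrogen. The geometries come from B3LYP-D3(BJ)/def2-SVP and stay the same at both levels; reaction energies are differences between the separate, relaxed molecules of the two sides; all energies are electronic energies in the gas phase. From M06-2X/def2-TZVP to ωB97M-V/def2-TZVP this step's reaction energy goes from -37.0 kcal/mol to -39.8 kcal/mol, a shift of -2.8 kcal/mol. Over 76 counted steps of this class, the median shift is -3.7 kcal/mol, with eight of ten between -4.7 kcal/mol and -2.7 kcal/mol; this step is among those counted and lies inside that span. As to a further step of the class, the estimate of the reaction energy at ωB97M-V/def2-TZVP is the value at M06-2X/def2-TZVP less 3.7 kcal/mol, give or take 1.0 kcal/mol (how far that span reaches from its median); the margin is on the shift between the two levels alone, not on how accurate either level is. This step by the rule: -37.0 kcal/mol less 3.7 kcal/mol comes to -40.7 kcal/mol; at ωB97M-V/def2-TZVP the calculation gives -39.8 kcal/mol, a gap of 0.9 kcal/mol, inside the margin.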